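Trace this step along its path: where does the transition state lie, how high is the barrier, and which lengths do the two new bonds show on the way?

The step as drawn is `CO[c:8]1[cH:3][cH:10][cH:5]c(=O)[o:4]1.CO[C:2]#[C:6]C>>CO[C@@:8]12[CH:3]=[CH:10][C@@H:5](C(=O)[O:4]1)[C:2](OC)=[C:6]2C`. The step drawn here, read from left to right, is a Diels-Alder reaction of a 2-pyrone with an alkyne.

At the reactant end of the path, C5 and C2 belong to different molecules, and so do C8 and C6. In `CO[c:8]1[cH:3][cH:10][cH:5]c(=O)[o:4]1` the ring runs from C8 through C3, C10 and C5 to the carbonyl carbon, and on through O4 back to C8. C8 carries a methoxy group and is bonded to the ring oxygen O4, while C5 is bonded to the carbonyl carbon. In `CO[C:2]#[C:6]C` C2 carries a methoxy group, C6 carries a methyl group, and a triple bond joins the two.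

The product is `CO[C@@:8]12[CH:3]=[CH:10][C@@H:5](C(=O)[O:4]1)[C:2](OC)=[C:6]2C`. Reading the labels across the arrow, two bonds form: C5-C2 and C8-C6. C2-C6 drops to a double bond. C10-C3 rises to a double bond, and C5-C10 and C3-C8 drop to single bonds. C3 and C10 now form a bridge between C8 and C5, and C2 and C6 form a second one. The carbonyl carbon and O4 remain as a further link between C5 and C8.

For the energies that come next, the level is B3LYP-D3(BJ)/def2-SVP in the gas phase and the energies are given in electronic energy, unless something else is named; a barrier is counted from the complex of the two partners. For the bonds, bond orders are Wiberg bond orders in the IAO basis. The path runs in one stage.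

Where does the transition state lie? The transition state lies at 40% of the stretch of the path in which the bonds change.

How far have the bond changes come at that transition state? Judged by how far the bond changes have come at the transition state, 32% on average (under 40% early, over 60% late), the transition state is early; the per cent of the stretch says where it lies on the way, which is another measure.

How high is the transition state? Its climb comes out as a 29.8 kcal/mol barrier in electronic energy above the complex of the two partners at B3LYP-D3(BJ)/def2-SVP in the gas phase, beside a 30.8 kcal/mol barrier in electronic energy above the complex of the two partners at ωB97M-V/def2-TZVP//B3LYP-D3(BJ)/def2-SVP in the gas phase.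

The bonds to look at next are C5-C2 and C8-C6. At 49% of the stretch of the path in which the bonds change the electronic energy at B3LYP-D3(BJ)/def2-SVP in the gas phase is 28.2 kcal/mol above the complex of the two partners, with C5-C2 at 2.04 Å (bond order 0.48), C8-C6 at 2.21 Å (0.40). Then, on the same two bonds, at 99% of that stretch the energy is -13.2 kcal/mol, with C5-C2 at 1.57 Å (bond order 0.92), C8-C6 at 1.66 Å (0.89).

The point at 99% of that stretch is not the path's end: its energy stands 12.7 kcal/mol above the minimum at the product end of the path. The step as drawn has a -25.9 kcal/mol reaction energy in electronic energy between the minima at the two ends of the path at B3LYP-D3(BJ)/def2-SVP in the gas phase. With the geometries unchanged, a better level, ωB97M-V/def2-TZVP, gives this step a reaction energy of -33.1 kcal/mol.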